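What can be read off the drawing before any number is asked for? The reactant `CC(N)C(N)[CH2:3][NH2:9]` ends in a methylene carbon, C3, which carries two hydrogens, H3a and H3b, and the amino nitrogen N9. Next to C3 stands a carbon with a further amino group, then another carbon with an amino group and a methyl group. The products are `CC(N)C(N)[C-:3]=[NH2+:9]` and `[H][H]`. So C3-H3a breaks, C3-H3b breaks, and H3a-H3b forms as a new bond. The three reacting atoms C3, H3a and H3b close a ring of three atoms at the transition state. Both hydrogens leave from the same carbon, and C3 is drawn afterwards with a negative formal charge beside a positive N9.

What would somebody say who had only these drawings? The forecaster reasoned that the carbon left behind would be a high-energy species even with the neighbouring nitrogen lone pair helping it. It reasoned that the transition state should therefore lie close to the product. The forecaster thought that breaking two carbon-hydrogen bonds on one saturated carbon should be very costly, and it expected the amino group on C3 to trim that cost only slightly. On timing, the forecaster pictured the two hydrogens as unequal leavers, one expected to go with hydride character and the other like a proton. It expected C3-H3b to lengthen before H3a-H3b tightens. The forecaster assumed a single passage over one saddle.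

Each of these claims needs something to be known. Two conventions have to be fixed beforehand. On energies, what follows is electronic energy at B3LYP-D3(BJ)/def2-SVP in the gas phase wherever nothing else is named, with each barrier counted from the minimum at the reactant end of the path. On bonding, by bond order is meant the Wiberg bond order in the IAO basis.

Where do the three atoms stand near the start of the stretch, and what has been paid there? The calculation gives a point to look at: 7% into the stretch of the path in which the bonds change, the electronic energy at B3LYP-D3(BJ)/def2-SVP in the gas phase stands at 47.4 kcal/mol above the minimum at the reactant end of the path; H3a-H3b is 1.56 Å long (bond order 0.01), C3-H3a is 1.58 Å long (0.76), C3-H3b is 1.09 Å long (0.93).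

The next thing to look at is the pair of hydrogens, and how each stands to C3, in the middle of the stretch. There the calculation gives this state of the ring: 50% into that stretch the energy stands at 76.0 kcal/mol; H3a-H3b is 0.93 Å long (bond order 0.48), C3-H3a is 1.98 Å long (0.35), C3-H3b is 1.32 Å long (0.48).

Where between these points is the top? According to the calculation, the transition state comes at 42% of the stretch of the path in which the bonds change. On its position: the blind forecast that the transition state would be late does not hold: judged by how far the bond changes have come, the transition state is central.

Do the bonds change one after the other? For the two breaking bonds at the top, the calculation finds that at the transition state, C3-H3b is less advanced than C3-H3a. On the sequence: the blind forecast that C3-H3b would change before H3a-H3b along the path stays open: the calculation does not settle it.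

Is there a resting place anywhere on the way? On the shape of the path: the forecast that the path would run in one stage holds: the path runs in one stage.

How high is the top itself? The calculation gives a barrier of 76.9 kcal/mol in electronic energy above the minimum at the reactant end of the path at B3LYP-D3(BJ)/def2-SVP in the gas phase. Does a second level say the same? On the same geometries the calculation gives a barrier of 83.4 kcal/mol in electronic energy above the minimum at the reactant end of the path at ωB97M-V/def2-TZVP//B3LYP-D3(BJ)/def2-SVP in the gas phase. On the height: the blind forecast of 82.0 kcal/mol for the barrier in electronic energy above the minimum at the reactant end of the path at B3LYP-D3(BJ)/def2-SVP in the gas phase came out 5.1 kcal/mol too high.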